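The bonds to be made and broken in `C/[CH:5]=[CH:10]/Cl.Clc1ccc([C:1](=[O:4])[O:7][OH:3])cc1>>C[C@H:5]1[C@H:10](Cl)[O:3]1.Clc1ccc([C:1]([OH:4])=[O:7])cc1` are these: C5-O3, C10-O3 and H3-O4 form, while O3-H3 and O3-O7 break.

As drawn, from left to right, this step is an epoxidation of an alkene by a peracid (the Prilezhaev reaction).

What do the drawn structures tell? In the peracid, O3 carries H3 and is bonded to O7, and O7 is bonded to C1, which also carries the carbonyl oxygen O4. In the alkene, C5 carries the methyl group and C10 carries the chlorine. On the product side, C5, C10 and O3 make up a three-membered ring. C5-C10 drops to a single bond, O7-C1 rises to a double bond, and C1-O4 drops to a single bond.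

Which level supplies the structures? The saddle point and the minima on both sides were optimised at B3LYP-D3(BJ)/def2-SVP, and each further level below is a single point on those geometries. Four levels are on hand for this saddle point. What does each say for the barrier, what for the reaction energy, and what shift does each carry against the level of the geometry?

Energies are given in electronic energy at B3LYP-D3(BJ)/def2-SVP in the gas phase and a barrier is counted from the separated molecules, unless something else is named. For the climb to the saddle point, the calculation finds a barrier that comes to 12.9 kcal/mol above the separated molecules, in electronic energy at B3LYP-D3(BJ)/def2-SVP in the gas phase. For the step as a whole, it finds a reaction energy of -50.7 kcal/mol between the separate, relaxed molecules of the two sides, in electronic energy at B3LYP-D3(BJ)/def2-SVP in the gas phase.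

What comes from B3LYP-D3(BJ)/def2-TZVP, with the same functional and another basis set? On those geometries, the calculation yields a barrier that comes to 14.6 kcal/mol above the separated molecules, in electronic energy at B3LYP-D3(BJ)/def2-TZVP//B3LYP-D3(BJ)/def2-SVP in the gas phase. The whole step comes out with a reaction energy of -48.1 kcal/mol between the separate, relaxed molecules of the two sides, in electronic energy at B3LYP-D3(BJ)/def2-TZVP//B3LYP-D3(BJ)/def2-SVP in the gas phase. In electronic energy in the gas phase, the change from B3LYP-D3(BJ)/def2-SVP to B3LYP-D3(BJ)/def2-TZVP//B3LYP-D3(BJ)/def2-SVP raises the barrier, counted from the separated molecules, by 1.7 kcal/mol.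

What comes from M06-2X/def2-TZVP? On the same structures, the computed climb is a barrier that comes to 28.6 kcal/mol above the separated molecules, in electronic energy at M06-2X/def2-TZVP//B3LYP-D3(BJ)/def2-SVP in the gas phase. From one side of the step to the other stands a reaction energy of -55.2 kcal/mol between the separate, relaxed molecules of the two sides, in electronic energy at M06-2X/def2-TZVP//B3LYP-D3(BJ)/def2-SVP in the gas phase. In electronic energy in the gas phase, the change from B3LYP-D3(BJ)/def2-SVP to M06-2X/def2-TZVP//B3LYP-D3(BJ)/def2-SVP raises the barrier, counted from the separated molecules, by 15.7 kcal/mol.

One level remains: what comes from ωB97X-D/def2-TZVP? On the same geometries, the climb is a barrier that comes to 24.7 kcal/mol above the separated molecules, in electronic energy at ωB97X-D/def2-TZVP//B3LYP-D3(BJ)/def2-SVP in the gas phase. For the whole step, the calculation has a reaction energy of -53.4 kcal/mol between the separate, relaxed molecules of the two sides, in electronic energy at ωB97X-D/def2-TZVP//B3LYP-D3(BJ)/def2-SVP in the gas phase. In electronic energy in the gas phase, the change from B3LYP-D3(BJ)/def2-SVP to ωB97X-D/def2-TZVP//B3LYP-D3(BJ)/def2-SVP raises the barrier, counted from the separated molecules, by 11.8 kcal/mol.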